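`[n:5]1[o:1][n:2][c:4]([CH3:6])[cH:3]1`

Let us draw the ring of atoms in which the bonds change, and walk round it slowly. The reacting atoms are O1, N2, C4, C3, N5 and the methyl carbon C6, and at the transition state they form a ring of six. The starting molecule is `[n:5]1[o:1][n:2][c:4]([CH3:6])[cH:3]1`, a five-membered ring in which O1 sits between N2 and N5, while C4 and C3 complete the cycle. The methyl carbon C6 hangs on C4, outside that cycle. The product is `[N:5](=[O:1])[CH:3]=[C:4]=[N:2][CH3:6]`, an open chain.

What has to happen between the two drawings? N2-O1 breaks, and with that the five-membered ring is open. C6-C4 breaks as well, and C6-N2 forms, so the methyl group moves from the carbon to the neighbouring nitrogen. C4 ends up doubly bonded on both sides, to C3 and to N2. O1 stays on N5 and becomes the oxygen of a nitroso group at the other end of the chain.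

That leaves us with questions for the board. Does the ring open in the same motion that carries the methyl group across? Do the two bonds at C6 trade places with each other? Where on the path does the transition state lie, and how high is it?

We need a convention for what follows: by bond order is meant the Wiberg bond order in the IAO basis, by charge the IAO charge. For the energies, barriers are counted from the minimum at the reactant end of the path; unless something else is named they are given in electronic energy, in the gas phase, at B3LYP-D3(BJ)/def2-SVP.

We begin with the order of events. For the ring opening against the methyl shift, along the path N2-O1 changes before C6-C4. For the two bonds at the migrating carbon, along the path C6-C4 and C6-N2 change together.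

Now we go to the top of the path and look at C6, which there is held between C4 and N2, and at the distance that has opened between N2 and O1. In the calculation, at 67% of the stretch of the path in which the bonds change the electronic energy at B3LYP-D3(BJ)/def2-SVP in the gas phase is 85.2 kcal/mol above the minimum at the reactant end of the path, with C6-N2 at 1.79 Å (bond order 0.52), C6-C4 at 1.81 Å (0.48), N2-O1 at 2.50 Å (0.20). This point is the saddle point itself: the transition state comes at 67% of the stretch of the path in which the bonds change. The height we write on the board is then an 85.2 kcal/mol barrier in electronic energy above the minimum at the reactant end of the path at B3LYP-D3(BJ)/def2-SVP in the gas phase. A single-point energy on the same geometry yields an 89.6 kcal/mol barrier in electronic energy above the minimum at the reactant end of the path at ωB97M-V/def2-TZVP//B3LYP-D3(BJ)/def2-SVP in the gas phase.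

What remains to look at beyond the top? The methyl carbon has to settle on N2 and let go of C4, and the two ends of the old ring, N2 and O1, are moving apart. We follow these three distances to the end of the stretch, and we ask what energy the molecule has there relative to where it started. The computed path shows that at 100% of the stretch of the path in which the bonds change the electronic energy at B3LYP-D3(BJ)/def2-SVP in the gas phase is 60.2 kcal/mol above the minimum at the reactant end of the path, with C6-N2 at 1.51 Å (bond order 0.91), C6-C4 at 2.11 Å (0.07), N2-O1 at 2.80 Å (0.07).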